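I start with the drawing. `F/[CH:2]=[CH:8]/[CH:7]=[CH2:4].O=C1C[C:6](=[CH2:1])C(=O)O1>>O=C1C[C@@:6]2(C(=O)O1)[CH2:4][CH:7]=[CH:8][C@@H:2](F)[CH2:1]2` Fluorine sits on C2, one end of the open chain. C4, the other end, is a bare methylene end. C1 is a methylene end too. C6 stands in a five-membered ring, and one of that ring's two carbonyl groups sits right next to it. I commit to the bonds now. C4-C6 forms. C2-C1 forms. C7-C8 rises to a double bond. C4-C7, C8-C2 and C6-C1 each drop to a single bond. The new ring has six atoms, and C6 belongs to both rings of the product.

As drawn, from left to right, this step is a Diels-Alder reaction.

How high should the climb be? The forecaster reasoned that the one conjugated carbonyl group would make C6-C1 a decent acceptor. The forecaster judged the fluorine on C2 weakly deactivating. The chain should also pay to reach its reactive conformation. The forecaster expected the quaternary centre at C6 to raise the barrier. The barrier should therefore sit above that of a well-activated dienophile. The forecaster reasoned that two pi bonds become two sigma bonds, so the reaction should run strongly downhill. It thought that building the spiro centre would temper that release.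

Now I want a height. Throughout, the level is ωB97M-V/def2-TZVP//B3LYP-D3(BJ)/def2-SVP in the gas phase and the energies are given in electronic energy, unless something else is named; a barrier is counted from the separated molecules. The calculation gives a barrier of 16.8 kcal/mol in electronic energy above the separated molecules at ωB97M-V/def2-TZVP//B3LYP-D3(BJ)/def2-SVP in the gas phase. The blind forecast of 22.0 kcal/mol for the barrier in electronic energy above the separated molecules at ωB97M-V/def2-TZVP//B3LYP-D3(BJ)/def2-SVP in the gas phase came out 5.2 kcal/mol too high.

That bare number is my first rung. Zero-point energy is the vibrational energy that a molecule keeps even in its lowest state. That term brings me to a barrier of 18.6 kcal/mol in electronic energy with zero-point energy above the separated molecules at ωB97M-V/def2-TZVP//B3LYP-D3(BJ)/def2-SVP in the gas phase. Enthalpy is the next rung, with a barrier of 17.7 kcal/mol in enthalpy above the separated molecules at ωB97M-V/def2-TZVP//B3LYP-D3(BJ)/def2-SVP in the gas phase. Free energy comes next, and there I find a barrier of 32.0 kcal/mol in free energy (harmonic, 1 atm) above the separated molecules at ωB97M-V/def2-TZVP//B3LYP-D3(BJ)/def2-SVP in the gas phase. The low modes get their own treatment in a barrier of 32.5 kcal/mol in free energy (low modes after Grimme, 1 atm) above the separated molecules at ωB97M-V/def2-TZVP//B3LYP-D3(BJ)/def2-SVP in the gas phase. The standard state is my final switch, which leaves a barrier of 30.1 kcal/mol in free energy (harmonic, 1 M) above the separated molecules at ωB97M-V/def2-TZVP//B3LYP-D3(BJ)/def2-SVP in the gas phase. With both switches made, I have a barrier of 30.6 kcal/mol in free energy (low modes after Grimme, 1 M) above the separated molecules at ωB97M-V/def2-TZVP//B3LYP-D3(BJ)/def2-SVP in the gas phase.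

Next I move the zero. The two molecules can also start from the complex that they form. From there the saddle point stands at a barrier of 19.7 kcal/mol in electronic energy above the complex of the two partners at ωB97M-V/def2-TZVP//B3LYP-D3(BJ)/def2-SVP in the gas phase. The same zero carries a barrier of 23.9 kcal/mol in free energy (harmonic, 1 M) above the complex of the two partners at ωB97M-V/def2-TZVP//B3LYP-D3(BJ)/def2-SVP in the gas phase.

Where does the step lead? The path ends with a reaction energy of -40.0 kcal/mol in electronic energy between the minima at the two ends of the path at ωB97M-V/def2-TZVP//B3LYP-D3(BJ)/def2-SVP in the gas phase. The same two minima show a reaction energy of -35.4 kcal/mol in electronic energy between the minima at the two ends of the path at B3LYP-D3(BJ)/def2-SVP in the gas phase. The two sides have a reaction energy of -49.3 kcal/mol in electronic energy between the separate, relaxed molecules of the two sides at ωB97M-V/def2-TZVP//B3LYP-D3(BJ)/def2-SVP in the gas phase. The blind forecast of -33.0 kcal/mol for the reaction energy in electronic energy between the separate, relaxed molecules of the two sides at ωB97M-V/def2-TZVP//B3LYP-D3(BJ)/def2-SVP in the gas phase came out 16.3 kcal/mol too high.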